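`COc1cccc([C@@H:7]2[CH:4]=[CH:2][CH2:5]2)c1`

The bonds that have to be made and broken all lie among four carbons, C7, C4, C2 and C5, and you can find them in this reaction: `COc1cccc([C@@H:7]2[CH:4]=[CH:2][CH2:5]2)c1>>COc1cccc(/[CH:7]=[CH:4]\[CH:2]=[CH2:5])c1`. The step drawn here, read from left to right, is an electrocyclic ring opening of a cyclobutene.

Start on the left. What is the molecule? You have a four-membered carbon ring, and you can walk round it from C7 to C4, on to C2, on to C5 and back to C7. C4 and C2 carry the ring's double bond, and each of them bears one hydrogen. C5 is a methylene carbon with two hydrogens. C7 bears one hydrogen and a benzene ring, and it is drawn as a stereocentre with a defined configuration. What sits on that benzene ring? A methoxy group, meta to the carbon attached to C7. The other three ring carbons, C4, C2 and C5, carry no substituent.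

Now take the changes one at a time. Which bond is lost? C7-C5 breaks. Which bonds change their order as drawn? C7-C4 rises to a double bond, and C2-C5 rises to a double bond. C4-C2 drops to a single bond. Does a bond appear between two carbons that were not already joined? No, the left-hand structure already links every pair that stays bonded.

What is new on the right? The ring is gone, and an open four-carbon diene chain takes its place. C5 is now a terminal methylene end. C7 is no longer a stereocentre, and the benzene ring on C7 is drawn cis to C2 across the new double bond.

Gas phase, electronic energies, barriers from the reactant at its lowest located minimum; the geometries come from B3LYP-D3(BJ)/def2-SVP. +0.8 kcal/mol: by so much this step's barrier moves from M06-2X/def2-TZVP, 39.2 kcal/mol, to ωB97M-V/def2-TZVP, 40.0 kcal/mol. The 208 steps of its class computed alike show +0.3 kcal/mol in the median for that change, eight of ten between 0.0 kcal/mol and +0.9 kcal/mol: this step lies inside that span. A small median move, +0.3 kcal/mol: on a next step of this class computed alike allow for 0.6 kcal/mol around the barrier at M06-2X/def2-TZVP with the median added: so near the sum came to the barrier at ωB97M-V/def2-TZVP in eight of ten or more of these steps. For this step the sum is 39.5 kcal/mol and the barrier at ωB97M-V/def2-TZVP 40.0 kcal/mol: 0.5 kcal/mol apart, within the allowance.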